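Student: How high is the barrier when the carbamoyl carbon of `NC(=O)NC=O` moves from nitrogen to oxygen, and what does the transition state look like?

Tutor: Let us begin with what somebody thought who saw only the drawn structures. The forecaster pictured a shift of the carbamoyl carbon across three atoms within one molecule. The forecaster reasoned that a small cyclic array of reacting atoms would align its orbitals poorly. It reasoned that a shift of this kind should therefore be difficult, and that both partial bonds to the migrating carbon should be long and bent. The forecaster thought that the amino group on the migrating carbon could steady some positive character there, but that this help would not remove the difficulty of the small ring. From this it expected a high barrier. The forecaster also argued that the starting material would give up good conjugation for a weaker kind, so the product should lie above the reactant. The forecaster concluded that this would push the transition state toward the product side. It expected the forming bond to be fairly short already, and it expected the breaking bond to be clearly stretched.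

Now read the structures yourself, and then we take the calculation one item at a time. The labelled reaction is `N[C:5](=O)[NH:9][CH:3]=[O:2]>>[H]/[N:9]=[CH:3]/[O:2][C:5](N)=O`. In the reactant, C5 is the carbonyl carbon of the urea part and is bonded to N9. N9 carries a hydrogen and is bonded to the formyl carbon C3, and C3 is doubly bonded to O2. In the product, C5 sits on O2. So C5-O2 forms and C5-N9 breaks. Along with that, N9-C3 rises to a double bond and C3-O2 drops to a single bond. The reacting atoms C5, N9, C3 and O2 make a ring of four atoms at the transition state. On the course of the path, the path runs in one stage.

Geometry comes next. Take the bond that breaks. The optimised reactant has C5-N9 at 1.43 Å at the reactant end of the path. At the saddle point the same pair of atoms stands apart as C5-N9 at 1.93 Å at the transition state. For that distance, the forecast of 1.95 Å for C5-N9 is 0.02 Å longer than the calculated value and counts as a hit.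

Then the bond that forms. The saddle point has C5-O2 at 1.88 Å. The forecast of 1.85 Å for C5-O2 is 0.03 Å shorter than the calculated value and counts as a hit. For scale, the finished bond appears as C5-O2 at 1.42 Å at the product end of the path.

Distances are one way to see how far a bond has come; bond orders are another. A word on terms: by bond order is meant the Wiberg bond order in the IAO basis, by charge the IAO charge, at B3LYP-D3(BJ)/def2-SVP. The two bonds to the migrating carbon show a C5-O2 bond order of 0.38 at the transition state and a C5-N9 bond order of 0.40. The two bonds of the backbone show an N9-C3 bond order of 1.58 and a C3-O2 bond order of 1.39. Counted as progress, C5-O2 has made 42% of its change in bond order, and C5-N9 has made 60% of its change in bond order. For the pair as a whole, on average the two forming and breaking bonds stand at 51% of their change in bond order. Regarding the place of the saddle point along the path, the blind forecast that the transition state would be late does not hold: this is a central transition state.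

The charges can be set side by side for each atom. The migrating carbon is found as C5 with a charge of 0.51 e at the reactant end of the path and as C5 with a charge of 0.56 e at the transition state. The nitrogen that it leaves appears as N9 with a charge of -0.34 e at the reactant end of the path and as N9 with a charge of -0.47 e at the transition state. The oxygen that receives it appears as O2 with a charge of -0.45 e at the reactant end of the path and as O2 with a charge of -0.44 e at the transition state.

That leaves the energies, your opening question. Here is the convention: the level is M06-2X/def2-TZVP//B3LYP-D3(BJ)/def2-SVP in the gas phase and the energies are given in electronic energy, unless something else is named; a barrier is counted from the minimum at the reactant end of the path. Between the two ends, the calculation finds a 19.3 kcal/mol reaction energy in electronic energy between the minima at the two ends of the path at M06-2X/def2-TZVP//B3LYP-D3(BJ)/def2-SVP in the gas phase. The climb to the four-membered saddle point comes out as a barrier of 55.1 kcal/mol in electronic energy above the minimum at the reactant end of the path at M06-2X/def2-TZVP//B3LYP-D3(BJ)/def2-SVP in the gas phase. On that height, the blind forecast of 45.0 kcal/mol for the barrier in electronic energy above the minimum at the reactant end of the path at M06-2X/def2-TZVP//B3LYP-D3(BJ)/def2-SVP in the gas phase lies 10.1 kcal/mol under the calculated value.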